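Study notes, the step as drawn: `O=C(CC[C:4]1=[CH:5][CH2:6]N(NC(=O)c2ccccc2)CC1)OC.c1cc2C([N:2](C(=O)c2cc1)[O:3])=O>>C(c1ccccc1)(=O)NN1CC[C:4](CCC(OC)=O)=[CH:5][CH:6]1.c1c2C(=O)[N:2](C(=O)c2ccc1)[OH:3]`.

First thought: the forecaster pictured O3 of the phthalimide oxyl pulling H6 off C6 of the substrate, with a carbon radical left on C6. The forecaster saw the structures, the changing bonds, the method and what was asked, but no number. It reasoned that C6 should be doubly activated. The forecaster argued that a site allylic to the C4-C5 double bond would let the new radical spread over C6 and C4. It also expected help from the lone pair of the ring nitrogen, though the attached amide nitrogen should make that nitrogen less donating than a simple amine. The forecaster concluded that the C6-H6 bond should be unusually weak, and it judged that bond weaker than the oxygen-hydrogen bond gained in the product. The step should therefore be exothermic, the forecaster reasoned.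

The forecaster reasoned that an electrophilic oxyl radical and an electron-rich substrate should further favour the transition state through polar effects. Against that it expected a real intrinsic barrier, since the radical would be stabilised and the hydrogen would move between two heavy atoms with some reorganisation. Counting from the bound partners should also add back their association energy, and the forecaster thought that energy substantial given the amide hydrogen and the aromatic rings. From these pulls the forecaster inferred one figure for the barrier.

For the geometry, the forecaster expected a transition state close to symmetric. It reasoned that C6-H6 should be clearly stretched and that H6-O3 should be the shorter partial bond, because partial bonds to oxygen should be shorter than those to carbon.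

Read left to right, the step is a hydrogen atom transfer to the phthalimide N-oxyl radical.

Reading the drawing: in the reactants C6 carries H6 and is bonded to C5 and the ring nitrogen, and O3 sits on N2. In the products the former H6 sits on O3. H6-O3 forms and C6-H6 breaks.

For the energies, counting starts at the complex of the two partners, in gas-phase electronic energy. Both energies and geometries rest on a neural network potential, OrbMol v2. The potential was fitted to ωB97M-V with def2-TZVPD. Every electronic energy holds a correction from a small network trained on similar steps at the potential's target DFT level.

The calculation returns a barrier of 17.8 kcal/mol. The blind guess of 10.0 kcal/mol for the barrier turned out 7.8 kcal/mol too low. Next comes a 0.2 kcal/mol reaction energy from the first minimum to the last, where the products lie together as one complex. The start is one located arrangement of the partners, in one conformer, which need not be the lowest.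

Now the geometry, beginning with the bonds beside the two reacting centres. The ring has C5-C6 at 1.50 Å at the reactant end of the path, a C5-C6 distance of 1.47 Å at the transition state and a C5-C6 distance of 1.39 Å at the path's end. Beside that bond stands a C4-C5 distance of 1.33 Å at the path's start, a C4-C5 distance of 1.34 Å at the saddle point and a C4-C5 distance of 1.37 Å at the product end of the path. On the oxyl partner, the optimised structures show N2-O3 measuring 1.25 Å at the reactant end, an N2-O3 distance of 1.31 Å at the transition state and an N2-O3 distance of 1.36 Å at the product end.

Now the breaking bond. The reactant has C6-H6 measuring 1.09 Å at the reactant end of the path, and the saddle point has C6-H6 measuring 1.26 Å at the saddle point. The forecast of 1.27 Å for C6-H6 was 0.01 Å too long.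

Last, the forming bond. The product has an H6-O3 separation of 0.97 Å at the product end of the path, and the saddle point has H6-O3 at 1.33 Å at the saddle. The forecast of 1.24 Å for H6-O3 lay 0.09 Å too short. Electronic energies include no zero-point energy, and a hydrogen moves in this step.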